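`C[C:9](=[CH:2][CH-:3][N+:5](c1cccnc1)=[CH2:8])[CH3:1]`

The methylene carbon C8 stands doubly bonded to the positively charged nitrogen N5, which also carries a pyridine ring, in the reactant `C[C:9](=[CH:2][CH-:3][N+:5](c1cccnc1)=[CH2:8])[CH3:1]`; C3, the neighbour of N5 along the chain, bears the formal negative charge, and the methyl carbon C1 sits on the alkene carbon C9, which carries a second methyl group. The product is the neutral molecule `C[C:9](/[CH:2]=[CH:3]\[N:5](c1cccnc1)[CH3:8])=[CH2:1]`. As drawn, from left to right, this step is a [1,6] shift of hydrogen from a methyl group, cis to the dipole on the far carbon of the vinyl group, to the methylene end of a vinyl azomethine ylide, giving an N-methyl-1-aminodiene. H1 is one of the three hydrogens on C1 in the ylide, and C8 there bears two. On the product side the H1-C8 bond is new and the H1-C1 bond is gone, so C8 is the carbon of a methyl group on N5 and C1 is a methylene carbon with two hydrogens. The double bonds of the chain are redrawn as well. C1-C9 rises to a double bond and C9-C2 drops to a single bond. C2-C3 rises to a double bond, drawn with C9 and N5 cis, and N5-C8 drops to a single bond. The formal charges on C3 and N5 are gone from the product, whose nitrogen N5 bears three single bonds. In this class one molecule becomes another; a single level serves throughout, B3LYP-D3(BJ)/def2-SVP in the gas phase, for geometries and harmonic frequencies too; both reaction energies are differences between the reactant and the product, each at its lowest located minimum, product side less reactant side. The correction of this step is +1.8 kcal/mol: its reaction energy is -25.2 kcal/mol in electronic energy and -23.4 kcal/mol with zero-point energy. Every vibration keeps some energy even at absolute zero, its zero-point energy, and the correction is the change of that energy; the number of molecules stays the same, so no free motion is traded for vibration: the correction comes from vibrations that have grown stiffer or softer. Class aside, over 17,607 computed steps in which one molecule becomes another, none larger than 26 non-hydrogen atoms, 0.0 kcal/mol is the median correction, and from -0.9 kcal/mol to +1.9 kcal/mol lie four in five; a step of an unknown class can go by the rule by the count of molecules: its electronic reaction energy alone, with a margin of 1.9 kcal/mol. In this class by itself 127 steps are counted: a median correction of +1.0 kcal/mol, with four in five from +0.6 kcal/mol to +1.6 kcal/mol; the step told here stands over that range. To estimate the reaction energy with zero-point energy of a further step of this class, add 1.0 kcal/mol to its electronic reaction energy and allow a margin of 0.6 kcal/mol, and at least four in five of the counted corrections lie that near the median; both margins are on the correction between the two kinds of energy, neither on the level's own error; a class whose margin is over half of its median (0.6 kcal/mol on 1.0 kcal/mol) settles the correction's sign in four cases of five and leaves its size between +0.6 kcal/mol and +1.6 kcal/mol: the sign carries over, the amount does not. On this step the rule by the count of molecules adds nothing: -25.2 kcal/mol against -23.4 kcal/mol computed, 1.8 kcal/mol apart, inside the count's margin of 1.9 kcal/mol. With the class's median instead, -25.2 kcal/mol plus 1.0 kcal/mol makes -24.2 kcal/mol, 0.8 kcal/mol away from the computed -23.4 kcal/mol, outside the class's margin of 0.6 kcal/mol; here the class's rule comes nearer.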